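What could the forecaster see, and what not? It saw the drawn reactant `CC1[CH2:6][CH:5]=[CH:2][CH2:3]1`, the two drawn products `CC1[CH:6]=[CH:5][CH:2]=[CH:3]1` and `[H][H]`, and the list of bonds that change. It saw no length, no bond order and no energy. The drawing itself tells this much: a ring of five carbons carries a methyl group on one carbon, and the two ring neighbours of that carbon are C6 and C3. C6 bears H6 and C3 bears H3. C6-H6 breaks, C3-H3 breaks, and H6-H3 forms. In the reactant the double bond is drawn at C5-C2. In the product the double bonds are drawn at C6-C5 and at C2-C3.

What has to be known before a barrier can be named? The forecaster reasoned that C6 and C3 are equivalent in their relation to the methyl group. It expected the two breaking bonds to be stretched by the same amount at the saddle point. The forecaster thought that the ring puts the two hydrogens in reach of each other and that the cost should lie in stretching two strong bonds to hydrogen. It expected these bonds to be stretched beyond their normal length while the bond between the hydrogens would be only partly made. The forecaster judged the cyclic array of moving electrons to be a help to the saddle point and weighed it against the strength of the bonds to be broken. From that balance it guessed a barrier, and it guessed a central transition state.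

The data set of Grambow, Pattanaik and Green gives the saddle point and the energies at ωB97X-D3/def2-TZVP: enthalpies in the gas phase, each side as the set optimised it, the molecules of a side together as one complex. Ours, at B3LYP-D3(BJ)/def2-SVP on the set's geometries, are the bond orders (Wiberg, IAO basis), the IAO charges and any energy named at that level. The set checked that the motion of the imaginary mode fits the bonds that change, and it reports no path followed down from the saddle point.

How long are the two breaking bonds to begin with? The optimised structure has C6-H6 at 1.10 Å in the reactant and C3-H3 at 1.10 Å. And where does the stretch of the one on C6 stand at the top? The calculation finds C6-H6 at 1.58 Å at the transition state. On this length, the forecast of 1.40 Å for C6-H6 was 0.18 Å too short. Its partner on the other side of the ring comes out as C3-H3 at 1.57 Å. The forecast of 1.40 Å for C3-H3 was 0.17 Å too short. Set side by side, C6-H6 at the transition state, 1.58 Å, and C3-H3, 1.57 Å, are about the same.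

What of the two hydrogens themselves? The saddle point shows H6-H3 at 0.94 Å at the transition state, to be set against H6-H3 at 0.75 Å in the products' complex. The motion at the top is marked by a single imaginary frequency of 1515i cm-1.

A length says one thing and a bond order another, so how far has each bond changed? In shares of bond order: C6-H6 has made 61% of its change in bond order at the transition state, and C3-H3 has made 61% of its change in bond order. For the new bond, H6-H3 has made 52% of its change in bond order. Over all of them, the three forming and breaking bonds have made 58% of their change in bond order on average. What do the ring bonds look like in the same picture? They carry a bond order of 1.41 for C6-C5, a bond order of 1.48 for C5-C2 and a bond order of 1.41 for C2-C3. As to where the saddle point lies between the two sides, the blind forecast that the transition state would be central holds: this is a central transition state.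

Does charge pile up on the departing hydrogens? H6 has a charge of 0.12 e on H6 in the reactant and a charge of 0.01 e on H6 at the transition state. Its carbon has a charge of -0.25 e on C6 in the reactant and a charge of -0.16 e on C6 at the transition state.

Only now the energies. What does the change cost between the two sides? The computed answer is a reaction energy that comes to 28.1 kcal/mol. For the way back there is a reverse barrier of 31.7 kcal/mol above the products' complex. How high is the forward climb? The data set has a barrier of 59.8 kcal/mol above the reactant. Regarding that height, the blind forecast of 62.0 kcal/mol for the barrier was 2.2 kcal/mol too high.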